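In `Br[C:3]#[N+:9][O-:1].CN(C)C(=O)[CH:5]=[C:2](C)C>>CN(C)C(=O)[C@@H:5]1[O:1][N:9]=[C:3](Br)[C:2]1(C)C` two bonds have to be made, C3-C2 and O1-C5, and no drawn bond has to be broken outright. The step drawn here, read from left to right, is a 1,3-dipolar cycloaddition of a nitrile oxide to an alkene. On the left, C3 carries the bromine and is triple-bonded to N9, which bears a formal positive charge and is joined to O1, which bears a formal negative charge. In the alkene, C5 carries the dimethylamide group and C2 carries two methyl groups. Going to the right, C2-C5 drops to a single bond and C3-N9 drops to a double bond, while the formal charges vanish. The product holds a five-membered ring of O1, N9, C3, C2 and C5, with the bromine still on C3.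

The saddle point and the minima on both sides were optimised at B3LYP-D3(BJ)/def2-SVP in gas phase; every other level below is a single point on those structures. At the saddle point the reacting atoms form a ring of five atoms, and the carbonyl group on C5 stands s-cis, its oxygen on the same side of its bond to C5 as the double bond C2-C5. How high does this saddle point stand above the separated molecules, how much energy lies between the two sides, and how far do these numbers differ from level to level?

Unless the sentence names something else, read every energy as electronic energy at B3LYP-D3(BJ)/def2-SVP in the gas phase and every barrier as measured from the separated molecules. For the geometry's own level, the calculation gives a barrier of 5.6 kcal/mol in electronic energy above the separated molecules at B3LYP-D3(BJ)/def2-SVP in the gas phase. Between reactants and product lies a reaction energy of -47.6 kcal/mol in electronic energy between the separate, relaxed molecules of the two sides at B3LYP-D3(BJ)/def2-SVP in the gas phase. What part does the dispersion term play in that barrier? At B3LYP-D3(BJ)/def2-SVP, in electronic energy, the D3(BJ) dispersion term lowers the barrier, counted from the separated molecules, by 9.5 kcal/mol. Taking that term away leaves a barrier of 15.1 kcal/mol in electronic energy above the separated molecules at B3LYP/def2-SVP//B3LYP-D3(BJ)/def2-SVP in the gas phase. For the two sides, the corresponding entry is a reaction energy of -37.3 kcal/mol in electronic energy between the separate, relaxed molecules of the two sides at B3LYP/def2-SVP//B3LYP-D3(BJ)/def2-SVP in the gas phase.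

A change of basis set comes next and brings a barrier of 13.1 kcal/mol in electronic energy above the separated molecules at B3LYP/6-31G(d)//B3LYP-D3(BJ)/def2-SVP in the gas phase. The two sides are now separated by a reaction energy of -42.4 kcal/mol in electronic energy between the separate, relaxed molecules of the two sides at B3LYP/6-31G(d)//B3LYP-D3(BJ)/def2-SVP in the gas phase. As a shift, from B3LYP-D3(BJ)/def2-SVP to B3LYP/6-31G(d)//B3LYP-D3(BJ)/def2-SVP the barrier, counted from the separated molecules, rises by 7.5 kcal/mol; both barriers are in electronic energy in the gas phase.

Two further levels differ from the geometry's own in functional and basis set alike. The first of them carries a barrier of 9.4 kcal/mol in electronic energy above the separated molecules at PBE0-D3(BJ)/def2-TZVP//B3LYP-D3(BJ)/def2-SVP in the gas phase. Its entry for the two sides is a reaction energy of -50.9 kcal/mol in electronic energy between the separate, relaxed molecules of the two sides at PBE0-D3(BJ)/def2-TZVP//B3LYP-D3(BJ)/def2-SVP in the gas phase. As a shift, from B3LYP-D3(BJ)/def2-SVP to PBE0-D3(BJ)/def2-TZVP//B3LYP-D3(BJ)/def2-SVP the barrier, counted from the separated molecules, rises by 3.8 kcal/mol; both barriers are in electronic energy in the gas phase. The second carries a barrier of 14.2 kcal/mol in electronic energy above the separated molecules at ωB97X-D/def2-TZVP//B3LYP-D3(BJ)/def2-SVP in the gas phase. Its entry for the two sides is a reaction energy of -49.9 kcal/mol in electronic energy between the separate, relaxed molecules of the two sides at ωB97X-D/def2-TZVP//B3LYP-D3(BJ)/def2-SVP in the gas phase. The last shift completes the series: from B3LYP-D3(BJ)/def2-SVP to ωB97X-D/def2-TZVP//B3LYP-D3(BJ)/def2-SVP the barrier, counted from the separated molecules, rises by 8.6 kcal/mol; both barriers are in electronic energy in the gas phase.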